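`C[C:10]1=[CH:5][CH:2]=[C:1]([N+](=O)[O-])[CH2:6][S:8](=O)(=O)[CH2:4]1`

A: The bonds to break are C6-S8 and C4-S8 in `C[C:10]1=[CH:5][CH:2]=[C:1]([N+](=O)[O-])[CH2:6][S:8](=O)(=O)[CH2:4]1>>C[C:10](/[CH:5]=[CH:2]\[C:1]([N+](=O)[O-])=[CH2:6])=[CH2:4].O=[S:8]=O`, and none is drawn as forming.

B: What else changes in the drawing?

A: C6-C1, C2-C5 and C10-C4 rise to double bonds, while C1-C2 and C5-C10 drop to single bonds.

A: As drawn, from left to right, this step is a cheletropic loss of sulfur dioxide from a 2,7-dihydrothiepine 1,1-dioxide to a hexa-1,3,5-triene whose middle double bond is cis along the chain.

B: What sits on or next to the reacting atoms?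

A: The drawn ring has seven atoms. The nitro group stands on C1, which is bonded to C6. The methyl group stands on C10, which is bonded to C4. S8 carries two oxygens.

B: The two carbons on sulfur carry different neighbours, then. How long are C6-S8 and C4-S8 at the saddle point?

A: The calculation starts from C6-S8 measuring 1.85 Å at the reactant end of the path and C4-S8 measuring 1.84 Å. The optimised saddle structure has C6-S8 at 2.52 Å and C4-S8 at 2.17 Å at the transition state.

B: And in bond order?

A: By bond order is meant the Wiberg bond order in the IAO basis, by charge the IAO charge, at B3LYP-D3(BJ)/def2-SVP. The same structure carries a C6-S8 bond order of 0.20 at the transition state and a C4-S8 bond order of 0.40.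

B: How far has each bond come, and does one of them trail the other?

A: C6-S8 has made 73% of its change in bond order, and C4-S8 has made 49% of its change in bond order. Along the path C4-S8 lags behind C6-S8.

B: Where does that place the saddle point between reactant and product?

A: This is a late transition state, and the path has a single stage.

B: Which way do electrons move between sulfur and the carbon ends?

A: S8 carries a charge of 1.92 e on S8 at the reactant end of the path, then a charge of 1.48 e on S8 at the transition state. C6 carries a charge of -0.46 e on C6 at the reactant end of the path, then a charge of -0.29 e on C6 at the transition state.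

B: How high is the climb?

A: The level is ωB97M-V/def2-TZVP//B3LYP-D3(BJ)/def2-SVP in the gas phase and the energies are given in free energy (low modes after Grimme, 1 atm), unless something else is named; a barrier is counted from the reactant at its lowest located minimum. The step has a barrier of 33.4 kcal/mol at ωB97M-V/def2-TZVP//B3LYP-D3(BJ)/def2-SVP in the gas phase, in free energy (low modes after Grimme, 1 atm), above the reactant at its lowest located minimum.

B: And where does it end?

A: The end of the step comes with a reaction energy of 7.6 kcal/mol at ωB97M-V/def2-TZVP//B3LYP-D3(BJ)/def2-SVP in the gas phase, in free energy (low modes after Grimme, 1 atm), between the separate, relaxed molecules of the two sides.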